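`COC[C:9]1([Se@@:3](C)=[O:5])CCC[CH2:8]1`

The bonds to be made and broken are H8-O5, H8-C8 and C9-Se3, read from the labels of the reaction `COC[C:9]1([Se@@:3](C)=[O:5])CCC[CH2:8]1>>COC[C:9]1=[CH:8]CCC1.C[Se:3][OH:5]`. As drawn, from left to right, this step is a selenoxide syn elimination. The reactant `COC[C:9]1([Se@@:3](C)=[O:5])CCC[CH2:8]1` is built on a five-membered carbon ring. One ring carbon, C9, carries both a methoxymethyl group and the selenium atom Se3. Se3 bears a methyl group and the oxygen O5, which is drawn doubly bonded to it, and the drawing marks Se3 as a stereocentre. C8, a ring neighbour of C9, is a methylene carbon and holds H8 and one further hydrogen. H8-O5 forms, H8-C8 breaks and C9-Se3 breaks, all in the same step. C8-C9 rises to a double bond, and the new ring alkene `COC[C:9]1=[CH:8]CCC1` has one hydrogen on C8 and the methoxymethyl group on C9. In the second product `C[Se:3][OH:5]`, Se3 bears the methyl group and a singly bonded O5, and O5 now carries the former H8. In this class one molecule passes through the saddle point; its barriers here are measured from the reactant at its lowest located minimum, at B3LYP-D3(BJ)/def2-SVP, gas phase, on that level's own geometries and harmonic frequencies. To the electronic barrier is added the change in zero-point energy, the energy that a molecule's vibrations keep even at absolute zero. For this step the calculation gives 17.5 kcal/mol in electronic energy and 13.8 kcal/mol with zero-point energy: its correction is -3.7 kcal/mol. 158 steps of the class are counted: their median correction is -3.6 kcal/mol, and four of five run from -3.9 kcal/mol to -3.1 kcal/mol; this step's correction lies inside that range. The rule to carry over: electronic barrier less 3.6 kcal/mol gives the barrier with zero-point energy, within 0.5 kcal/mol for at least four in five counted steps. Tried on this step: 17.5 kcal/mol with 3.6 kcal/mol taken off comes to 13.9 kcal/mol; the calculation gives 13.8 kcal/mol: 0.1 kcal/mol off, inside the margin. With the geometries unchanged, a better level, ωB97M-V/def2-TZVP, gives this step an electronic barrier of 26.6 kcal/mol.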